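What exactly is meant by "the barrier" of this step, and how high is it?

Let us begin with the drawing, since that is all one has at first. In the ring of `O=c1[cH:9][cH:7][cH:6][cH:1]o1`, C1 sits next to the ring oxygen and C9 next to the carbonyl carbon, with C6 and C7 between them. In `[CH2:3]=[C:4](CO)C(=O)OC`, C4 carries the ester group and the hydroxymethyl group, while C3 is the bare methylene end. The step as drawn is `O=c1o[cH:1][cH:6][cH:7][cH:9]1.COC(=O)[C:4](CO)=[CH2:3]>>COC(=O)[C@@:4]1(CO)[C@H:1]2OC(=O)[C@H:9]([CH:7]=[CH:6]2)[CH2:3]1`. The step drawn here, read from left to right, is a Diels-Alder reaction of a 2-pyrone with an alkene. Reading the two sides, C9-C3 and C1-C4 are the new bonds, C6-C7 rises to a double bond and C3-C4, C1-C6 and C7-C9 drop to single bonds.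

What might one foresee from these structures alone? The forecaster reasoned that bending the conjugated lactone ring would cost delocalization and raise the barrier. It reasoned that the two substituents on C4 would make approach there harder and raise the barrier further. For the overall energy, the forecaster expected that turning two pi bonds into two sigma bonds would release a great deal, and it expected the lost stabilization of the ring and the bridged bicyclic frame to offset a good part of that.

Now we need a convention: energies are given in electronic energy at ωB97M-V/def2-TZVP//B3LYP-D3(BJ)/def2-SVP in the gas phase, unless something else is named, and a barrier is counted from the separated molecules. The calculation arrives at a barrier in electronic energy above the separated molecules at ωB97M-V/def2-TZVP//B3LYP-D3(BJ)/def2-SVP in the gas phase that comes to 15.0 kcal/mol. The blind forecast of 24.0 kcal/mol for the barrier in electronic energy above the separated molecules at ωB97M-V/def2-TZVP//B3LYP-D3(BJ)/def2-SVP in the gas phase was 9.0 kcal/mol too high.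

That figure is only the start of the answer, because the same saddle point can be quoted in other kinds of energy. The first move on the ladder brings a barrier in electronic energy with zero-point energy above the separated molecules at ωB97M-V/def2-TZVP//B3LYP-D3(BJ)/def2-SVP in the gas phase that comes to 16.5 kcal/mol. Next stands a barrier in enthalpy above the separated molecules at ωB97M-V/def2-TZVP//B3LYP-D3(BJ)/def2-SVP in the gas phase that comes to 15.8 kcal/mol.

The free energy of activation is the difference in free energy between the saddle point and the starting molecules, the quantity that enters the rate of a step.

In its plainest form, the calculation has a barrier in free energy (harmonic, 1 atm) above the separated molecules at ωB97M-V/def2-TZVP//B3LYP-D3(BJ)/def2-SVP in the gas phase that comes to 30.5 kcal/mol. The treatment of the low modes gives a barrier in free energy (low modes after Grimme, 1 atm) above the separated molecules at ωB97M-V/def2-TZVP//B3LYP-D3(BJ)/def2-SVP in the gas phase that comes to 31.0 kcal/mol. The other standard state gives a barrier in free energy (harmonic, 1 M) above the separated molecules at ωB97M-V/def2-TZVP//B3LYP-D3(BJ)/def2-SVP in the gas phase that comes to 28.6 kcal/mol. Both choices made at once give a barrier in free energy (low modes after Grimme, 1 M) above the separated molecules at ωB97M-V/def2-TZVP//B3LYP-D3(BJ)/def2-SVP in the gas phase that comes to 29.1 kcal/mol.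

The kind of energy is one choice, and the method is another, so let us keep the structures and vary the method: on the geometries optimised at B3LYP-D3(BJ)/def2-SVP, the saddle point's and those of the minima on both sides, the barrier in electronic energy above the separated molecules in the gas phase comes to 8.8 kcal/mol at B3LYP-D3(BJ)/def2-SVP, 22.2 kcal/mol at B3LYP/6-31G(d), 18.4 kcal/mol at ωB97X-D/def2-TZVP and 15.0 kcal/mol at ωB97M-V/def2-TZVP. Set against the geometry's own level, the comparison runs like this: in electronic energy in the gas phase, the change from B3LYP-D3(BJ)/def2-SVP to B3LYP/6-31G(d)//B3LYP-D3(BJ)/def2-SVP raises the barrier, counted from the separated molecules, by 13.4 kcal/mol. The second comparison is of the same form: in electronic energy in the gas phase, the change from B3LYP-D3(BJ)/def2-SVP to ωB97X-D/def2-TZVP//B3LYP-D3(BJ)/def2-SVP raises the barrier, counted from the separated molecules, by 9.6 kcal/mol.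

Finally, where does the step lead? The path ends with a -23.0 kcal/mol reaction energy in electronic energy between the minima at the two ends of the path at ωB97M-V/def2-TZVP//B3LYP-D3(BJ)/def2-SVP in the gas phase. The geometry's own level has a -14.2 kcal/mol reaction energy in electronic energy between the minima at the two ends of the path at B3LYP-D3(BJ)/def2-SVP in the gas phase. The step also has a -31.1 kcal/mol reaction energy in electronic energy between the separate, relaxed molecules of the two sides at ωB97M-V/def2-TZVP//B3LYP-D3(BJ)/def2-SVP in the gas phase. The blind forecast of -19.0 kcal/mol for the reaction energy in electronic energy between the separate, relaxed molecules of the two sides at ωB97M-V/def2-TZVP//B3LYP-D3(BJ)/def2-SVP in the gas phase was 12.1 kcal/mol too high.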